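On the left of `N#CC[C@H:6]([CH:4]=[CH2:8])[S:5][C:2]#[N:9]>>N#CC/[CH:6]=[CH:4]/[CH2:8][N:9]=[C:2]=[S:5]`, C6 carries a cyanomethyl group, a vinyl unit made of C4 and C8, and the sulfur S5 of a thiocyanate unit, in which C2 links S5 to the nitrogen N9. On the right, C6 still bears the cyanomethyl group, and C8 bears N9 of an isothiocyanate unit. Reading across the arrow, N9-C8 forms and S5-C6 breaks, while C6-C4 rises to a double bond, C4-C8 drops to a single bond, C2-N9 drops to a double bond and C2-S5 rises to a double bond. At the transition state the reacting atoms form a ring of six atoms.

The step drawn here, read from left to right, is a [3,3]-sigmatropic rearrangement of an allylic cyanate or thiocyanate to an isocyanate or isothiocyanate.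

From the structures one would expect one cyclic transition state and no intermediate, with all the bond changes falling in a single stage. The forecaster judged that the isothiocyanate unit would be the more stable arrangement, and it argued that bringing N9 up to C8 across the ring would keep the transition state central. The forecaster pictured S5-C6 as long and soft, and it thought that this bond would stretch easily. It expected charge to separate toward a thiocyanate-like anion and an allyl-cation-like fragment. Cleavage of S5-C6 should therefore run ahead of N9-C8 formation. The forecaster argued that the cyanomethyl group on C6 would disfavour positive charge there, and it expected the barrier to include a cost for rotating the reactant into the reacting arrangement.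

In the calculation, unless something else is named, barriers are counted from the minimum at the reactant end of the path and given in electronic energy, in the gas phase, at B3LYP-D3(BJ)/def2-SVP; bond orders are Wiberg bond orders in the IAO basis.

The atoms to watch are N9, C8, S5 and C6. 25% of the way along the stretch of the path in which the bonds change, the electronic energy at B3LYP-D3(BJ)/def2-SVP in the gas phase lies 12.8 kcal/mol above the minimum at the reactant end of the path; N9-C8 measures 2.53 Å (bond order 0.09), S5-C6 measures 2.31 Å (0.60).

Where, then, does the transition state lie? The transition state is reached at 47% of the stretch of the path in which the bonds change. The climb comes out as a 25.2 kcal/mol barrier at ωB97M-V/def2-TZVP//B3LYP-D3(BJ)/def2-SVP in the gas phase, in electronic energy, above the minimum at the reactant end of the path, beside a 16.5 kcal/mol barrier at B3LYP-D3(BJ)/def2-SVP in the gas phase, in electronic energy, above the minimum at the reactant end of the path. The blind forecast of 28.0 kcal/mol for the barrier in electronic energy above the minimum at the reactant end of the path at B3LYP-D3(BJ)/def2-SVP in the gas phase lies 11.5 kcal/mol over the calculated value. As to the position of the saddle point, the blind forecast that the transition state would be central holds: the two forming and breaking bonds have made 47% of their change in bond order at the transition state, on average: by that measure (under 40% early, over 60% late) it is central; where it lies on the way, in per cent of the stretch, is another measure.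

Do N9-C8 and S5-C6 change together or one after the other? S5-C6 has made half of its change by 37% of the stretch of the path in which the bonds change, and N9-C8 has made half of its change by 59% of that stretch. On the sequence, the blind forecast that S5-C6 would change before N9-C8 along the path holds: along the path N9-C8 lags behind S5-C6. The forecast that the path would run in one stage holds: along the path the bonds change in one stage.

Next in view are N9-C8 and S5-C6 once more. 74% of the way along the stretch of the path in which the bonds change, the electronic energy at B3LYP-D3(BJ)/def2-SVP in the gas phase lies 5.4 kcal/mol above the minimum at the reactant end of the path; N9-C8 measures 1.62 Å (bond order 0.80), S5-C6 measures 2.81 Å (0.07). At 74% of that stretch the path is not yet at its end: the energy there lies 19.1 kcal/mol above the minimum at the product end of the path. The step has a reaction energy of -13.7 kcal/mol at B3LYP-D3(BJ)/def2-SVP in the gas phase, in electronic energy, between the minima at the two ends of the path. B3LYP-D3(BJ)/def2-SVP puts this step's reaction energy too low: on the same geometries ωB97M-V/def2-TZVP gives -6.0 kcal/mol.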